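When `[S-:6][N+:1]#[C:7]c1ccccc1` meets `C/[CH:8]=[CH:3]\OC`, which carbon of the double bond ends up bonded to sulfur? Before anyone answers that, the structures have to be read with care. In the first molecule C7 carries the phenyl ring and is triple-bonded to N1, and N1 in turn is bonded to S6. The new bonds of this reaction are made at the two ends of that chain, C7 and S6. In the second molecule C3 carries the methoxy group, C8 carries the methyl group, and a double bond joins them. Two pairings of these four atoms are open.

One pairing runs `c1ccc([C:7]#[N+:1][S-:6])cc1.CO/[CH:3]=[CH:8]\C>>CO[C@@H:3]1[C:7](c2ccccc2)=[N:1][S:6][C@@H:8]1C`. This is the methoxy-bearing carbon at carbon path: C7-C3 forms and S6-C8 forms. The other pairing runs `c1ccc([C:7]#[N+:1][S-:6])cc1.CO/[CH:3]=[CH:8]\C>>CO[C@H:3]1[S:6][N:1]=[C:7](c2ccccc2)[C@H:8]1C`. This is the methoxy-bearing carbon at sulfur path: C7-C8 forms and S6-C3 forms. Each path makes two new bonds, and in each the bond between C3 and C8 drops to a single bond and the triple bond between C7 and N1 drops to a double bond. Both products are drawn with a five-membered ring of sulfur, nitrogen and three carbons. The drawing alone leaves the choice open. A careful reader has to know three things: what each transition state looks like, what barrier each path has, and what sets the two transition states apart.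

What does each transition state look like? Progress and charge need a definition to begin with: by bond order is meant the Wiberg bond order in the IAO basis, by charge the IAO charge, at B3LYP-D3(BJ)/def2-SVP. In the calculation, the two forming bonds have made 33% of their change in bond order on average at the transition state of the methoxy-bearing carbon at carbon path. The rival structure has a figure of its own: the two forming bonds have made 26% of their change in bond order on average at the transition state of the methoxy-bearing carbon at sulfur path. Does either structure stand close to its product? The transition state is early in both paths.

Those figures describe structures, and a structure is no height. How high is each barrier? Energies are given in electronic energy at ωB97M-V/def2-TZVP//B3LYP-D3(BJ)/def2-SVP in the gas phase and a barrier is counted from the separated molecules, unless something else is named. Set side by side, from the methoxy-bearing carbon at carbon path to the methoxy-bearing carbon at sulfur path the barrier in electronic energy above the separated molecules at ωB97M-V/def2-TZVP//B3LYP-D3(BJ)/def2-SVP in the gas phase goes down by 4.9 kcal/mol, from 14.0 kcal/mol to 9.1 kcal/mol. With both numbers in place, the comparison can be stated: the methoxy-bearing carbon at sulfur path is favoured over the methoxy-bearing carbon at carbon path, of the paths computed. A sceptic also asks for the second set of barriers: the barrier in electronic energy above the separated molecules at B3LYP-D3(BJ)/def2-SVP in the gas phase on the methoxy-bearing carbon at carbon path, 10.2 kcal/mol, is higher than that on the methoxy-bearing carbon at sulfur path, 3.5 kcal/mol. And what of the products, measured against the starting molecules? The reaction energy in electronic energy between the separate, relaxed molecules of the two sides at ωB97M-V/def2-TZVP//B3LYP-D3(BJ)/def2-SVP in the gas phase on the methoxy-bearing carbon at sulfur path, -49.7 kcal/mol, is lower than that on the methoxy-bearing carbon at carbon path, -47.5 kcal/mol.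

What separates the two transition states? One thing to check is how evenly the two new bonds are made: the synchronicity at the transition state of the methoxy-bearing carbon at sulfur path, 0.77, is smaller than that at the transition state of the methoxy-bearing carbon at carbon path, 0.97. Next comes the charge, beginning at the atom that bears the phenyl ring: the charge on C7 at the transition state of the methoxy-bearing carbon at carbon path, 0.10 e, and that at the transition state of the methoxy-bearing carbon at sulfur path, 0.11 e, are about the same. The atoms of the former double bond have to be looked at one path at a time. The calculation has 0.02 e on C3 at the transition state of the methoxy-bearing carbon at carbon path beside -0.14 e on C8. On the rival path the same pair of atoms carries -0.20 e on C8 at the transition state of the methoxy-bearing carbon at sulfur path beside 0.08 e on C3. That leaves the sulfur atom, the one whose partner the opening question asked about: the charge on S6 at the transition state of the methoxy-bearing carbon at sulfur path, -0.07 e, is more negative than that at the transition state of the methoxy-bearing carbon at carbon path, 0.02 e. Does the charge on S6 go along with the barrier here? In this pair the lower barrier in electronic energy above the separated molecules at ωB97M-V/def2-TZVP//B3LYP-D3(BJ)/def2-SVP in the gas phase goes with the more negative charge on S6 at the transition state.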